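How do I read this step from its structures, and what can I say about its barrier?

Begin with the groups that sit on the reacting atoms, as drawn here: `C[Si](C)(C)O/[C:5](=[CH:9]/[CH:8]=[CH2:7])[CH:2]=[CH2:3]>>C[Si](C)(C)O[C:5]1=[CH:2][CH2:3][CH2:7][CH:8]=[CH:9]1`. As drawn, from left to right, this step is a 6 pi electrocyclic ring closure.

The reactant is an open chain of six carbons, running C3, C2, C5, C9, C8, C7, with three double bonds: C2-C3, C5-C9 and C7-C8. Two single bonds link them, C5-C2 and C8-C9. The chain carries one substituent, a trimethylsilyloxy group on C5, an inner carbon: its oxygen is bonded to C5, and its silicon bears three methyl groups. C5 has no hydrogen, while C2, C9 and C8 bear one hydrogen each. The two ends of the chain, C3 and C7, are plain methylene ends with two hydrogens each, and neither bears a substituent. Counted along the chain, C5 lies two bonds from C3 and three bonds from C7. On the central double bond, C5-C9, the drawing sets C2 and C8 cis to each other and the oxygen trans to C8.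

Now take the bonds. The two chain ends meet: the new bond C7-C3 forms, and no bond breaks. C2-C3 drops to a single bond, as do C9-C5 and C7-C8. C5-C2 rises to a double bond, and so does C8-C9. The product has a new six-membered ring with these two double bonds, and C3 and C7 each bear two hydrogens and two ring carbons.

On geometries from B3LYP-D3(BJ)/def2-SVP throughout: electronic energies in the gas phase, with barriers from the reactant at its lowest located minimum. This step's barrier is 29.4 kcal/mol at B3LYP/def2-SVP and 28.4 kcal/mol at B3LYP-D3(BJ)/def2-SVP: it moves by -1.0 kcal/mol. The class's own record, 171 steps computed alike: a median move of -1.5 kcal/mol, eight of ten from -3.3 kcal/mol to -1.0 kcal/mol: this step lies at the upper edge of that span. Add the class's median to a barrier at B3LYP/def2-SVP: in eight of ten or more of these steps the sum lay within 1.8 kcal/mol of the barrier at B3LYP-D3(BJ)/def2-SVP; on a next step of the class allow for as much. For this step the sum is 27.9 kcal/mol and the barrier at B3LYP-D3(BJ)/def2-SVP 28.4 kcal/mol: 0.5 kcal/mol apart, within the allowance.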